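What has to be settled before any barrier is worth reading? Which atoms take part, and what each of them is in its molecule.

The first reaction is `[H]/N=[C:9]1\[O:3][C@@H:13](C)[O:8][CH2:12]1>>C[c:13]1[o:3][c:9]([NH-])[cH:12][o+:8]1.[H][H]`. The reactant is a single neutral molecule built on a five-membered ring of three carbons and two oxygens. C9 is the ring carbon that holds an exocyclic double bond to a nitrogen, and that nitrogen bears one hydrogen. O3 links C9 to C13. C13 is bonded to both ring oxygens, O3 and O8, and it carries a methyl group and the hydrogen H13. O8 leads on to C12, a methylene carbon that holds H12 and another hydrogen. C12 is bonded to C9, which completes the ring.

What changes here? C13-H13 breaks. C12-H12 breaks. H13-H12 forms, and the two hydrogens depart as `[H][H]`. H13 and H12 start on carbons that are not bonded to each other: O8 stands between C13 and C12. What stays is `C[c:13]1[o:3][c:9]([NH-])[cH:12][o+:8]1`. It has the same five ring atoms and the methyl group is still on C13. C12 now holds a single hydrogen, O8 is drawn with a formal positive charge, and the exocyclic nitrogen on C9 is drawn with a formal negative charge. So a second molecule exists at the end that was absent at the start, and the ring molecule carries two opposite formal charges that the reactant did not have.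

The second reaction is `O=CC[C@H:7]1C[NH:14]1>>O=CC[C-:7]1C[NH2+:14]1`. Its reactant is also a single neutral molecule. It has a three-membered ring of two carbons and one nitrogen, and a side chain that ends in an aldehyde group. C7 is the ring carbon that bears this side chain, a methylene group followed by the aldehyde, and it also bears H7. N14 is the ring nitrogen. It is bonded directly to C7 and to the other ring carbon, an unlabelled methylene, and it holds one hydrogen of its own.

What changes in this molecule? C7-H7 breaks and N14-H7 forms. In `O=CC[C-:7]1C[NH2+:14]1` C7 is drawn with a formal negative charge and no hydrogen, and N14 with a formal positive charge and two hydrogens. The ring and the side chain are drawn with the same bonds on both sides of the arrow.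

Where are the two alike, read off the drawings alone? Each starts from one neutral ring molecule, each gives up a bond from carbon to hydrogen, and each ends with a pair of opposite formal charges drawn within one molecule. Where do they part? Two hydrogens are released in the first reaction and they bond to each other. One hydrogen shifts in the second reaction and it goes to the adjacent nitrogen. The ring sizes differ and the ring atoms differ. The groups differ too: an imine and a methyl group in one case, an aldehyde chain in the other. Which of these points can be put as a plain count of molecules and hydrogens? On that count, the first reaction's one reactant molecule ends as two molecules, the second reaction's stays one; in both a hydrogen is among the atoms whose bonds form or break.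

Next come the barriers. At what level do the energies stand, and from which point is a barrier counted? All barriers here stand at ωB97M-V/def2-TZVP on geometries from B3LYP-D3(BJ)/def2-SVP in the gas phase; each barrier is counted from the minimum at the reactant end of the path. And where do the terms beyond the electronic energy come from? Zero-point and thermal terms come from the frequencies at B3LYP-D3(BJ)/def2-SVP, at 298.15 K. How high, then, is each barrier in each kind of energy? The barrier of the first reaction, kind by kind, in kcal/mol: 77.8 (electronic energy), 72.4 (with zero-point energy), 72.3 (enthalpy), 72.7 (free energy, harmonic, 1 atm), 72.7 (free energy, low modes after Grimme, 1 M). From electronic energy to free energy, the second reaction's barrier in kcal/mol reads 76.6, 73.0 (zero-point energy added), 73.1 (enthalpy), 73.1 (free energy, harmonic, 1 atm), 73.0 (free energy, low modes after Grimme, 1 M).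

What does the zero-point energy do to each barrier? In the calculation, adding zero-point energy moves the first reaction's barrier by -5.4 kcal/mol and the second reaction's by -3.6 kcal/mol: the first reaction's step is the lower by 1.8 kcal/mol. What comes on the way from enthalpy to free energy? According to the computed frequencies, going from enthalpy to free energy (harmonic, 1 atm) moves the first reaction's barrier by +0.4 kcal/mol and the second's by 0.0 kcal/mol: about the same step in both. Are the two zero-point steps unusual among reactions of their own sort? Set against many other computed reactions, the first reaction's zero-point step, -5.4 kcal/mol, lies between the first and the last tenth of the 1,588 computed reactions in which one molecule ends as more: median -4.2 kcal/mol, first and last tenth -6.1 kcal/mol and -2.3 kcal/mol. For the other molecule, -3.6 kcal/mol is the second reaction's zero-point step; the 5,363 computed reactions in which one molecule stays one have a median of -2.2 kcal/mol, with the first tenth at -3.9 kcal/mol and the last at -0.9 kcal/mol: it lies between the two tenths. The fifth kind of energy is quoted at another standard state; what does that move do? A move of the standard state from 1 atm to 1 M changes neither free-energy barrier: one species goes in and one saddle point comes out in each reaction. Which barrier stands above the other, and does the answer depend on the kind of energy chosen? Across the five kinds, in electronic energy the first reaction's barrier is the higher by 1.2 kcal/mol; in free energy (low modes after Grimme, 1 M) the second reaction's is, by 0.3 kcal/mol: the order has turned round. How often does a pair of this sort show its zero-point steps in this order? Here, as in 73 of 100 pairs of this kind, the reaction whose molecule ends as more has the lower zero-point step.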